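Before any number is quoted for this step, it pays to ask what the drawn structures already say. The diene `[CH2:6]=[CH:4]/[CH:3]=[CH:1]/C` carries a methyl group on C1, while its other end, C6, is a plain methylene. In `O=C/[CH:9]=[CH:5]/Cl` the chlorine sits on C5 and the aldehyde group on C9. The product `C[C@@H:1]1[CH:3]=[CH:4][CH2:6][C@H:5](Cl)[C@H:9]1C=O` is a six-membered ring, so two new bonds are needed: C6-C5 forms and C1-C9 forms. C4-C3 rises to a double bond, while C6-C4, C3-C1 and C5-C9 each drop to a single bond. At the saddle point the reacting atoms form a ring of six atoms, the diene is s-cis and the approach is exo.

How high is the barrier? That question is incomplete until one knows which kind of energy is meant and from where the count starts. A convention has to come before anything else: what follows is electronic energy at ωB97M-V/def2-TZVP on geometries from B3LYP-D3(BJ)/def2-SVP in the gas phase wherever nothing else is named, with each barrier counted from the separated molecules. On those terms the saddle point has a barrier of 18.0 kcal/mol in electronic energy above the separated molecules at ωB97M-V/def2-TZVP//B3LYP-D3(BJ)/def2-SVP in the gas phase.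

What does the vibrational ground state do to this? With it included, the calculation finds a barrier of 20.0 kcal/mol in electronic energy with zero-point energy above the separated molecules at ωB97M-V/def2-TZVP//B3LYP-D3(BJ)/def2-SVP in the gas phase. And the thermal terms? The next kind is a barrier of 19.1 kcal/mol in enthalpy above the separated molecules at ωB97M-V/def2-TZVP//B3LYP-D3(BJ)/def2-SVP in the gas phase.

The free energy of activation is the free energy of the transition state minus that of the chosen starting point. Its plain harmonic form comes out as a barrier of 33.1 kcal/mol in free energy (harmonic, 1 atm) above the separated molecules at ωB97M-V/def2-TZVP//B3LYP-D3(BJ)/def2-SVP in the gas phase. Does it matter how the softest vibrations are handled? Treated the other way, the same saddle point has a barrier of 33.5 kcal/mol in free energy (low modes after Grimme, 1 atm) above the separated molecules at ωB97M-V/def2-TZVP//B3LYP-D3(BJ)/def2-SVP in the gas phase. Which standard state is meant? With the other one, the result is a barrier of 31.6 kcal/mol in free energy (low modes after Grimme, 1 M) above the separated molecules at ωB97M-V/def2-TZVP//B3LYP-D3(BJ)/def2-SVP in the gas phase.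

One question remains: where does the count begin? The two partners can meet in a complex ahead of the saddle point, and that complex is a starting point of its own. Counted from it, the computed value is a barrier of 18.6 kcal/mol in electronic energy above the complex of the two partners at ωB97M-V/def2-TZVP//B3LYP-D3(BJ)/def2-SVP in the gas phase. In free energy the same starting point yields a barrier of 21.6 kcal/mol in free energy (low modes after Grimme, 1 atm) above the complex of the two partners at ωB97M-V/def2-TZVP//B3LYP-D3(BJ)/def2-SVP in the gas phase. How far apart do the two zeros lie on the level of the geometries? There, counted from the complex of the two partners the barrier in electronic energy at B3LYP-D3(BJ)/def2-SVP in the gas phase is 2.8 kcal/mol higher than counted from the separated molecules. The depth of the complex is no sharp number here: in a double-zeta basis close partners borrow each other's basis functions, and that lowers both the complex and the transition state by a few kcal/mol against the separated molecules.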